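Student: How high is the barrier when the diazo amide adds to the three-membered ring alkene, and what does the transition state look like?

Start with what the forecaster could see, and what not. It had the drawn structures, the list of bonds that change, the level and the medium. It had no number from the calculation. To fix the names, partner A is `CN(C)C(=O)[CH:8]=[N+:2]=[N-:5]`, which bears N2, N5 and C8, and partner B is `[CH:7]1=[CH:3]C1`, which bears C3 and C7. The whole step reads `CN(C)C(=O)[CH:8]=[N+:2]=[N-:5].C1[CH:3]=[CH:7]1>>CN(C)C(=O)[C@@H:8]1[N:2]=[N:5][C@H:7]2C[C@@H:3]12`. As drawn, C8-C3 forms and N5-C7 forms, and a new five-membered ring is fused onto the three-membered ring that was already there.

The forecaster reasoned that the small ring alkene would be an unusually willing partner for the diazo group. It thought that the relief gained as C3 and C7 rehybridize should begin to pay already on the way up. The forecaster argued that the amide carbonyl would take some electron density from C8, and that it would also bring down the empty orbital of the diazo compound. The interaction was therefore expected to stay strong in either direction, and the barrier was expected to be low. For the geometry, the forecaster assumed that the carbon end of the diazo group would carry the larger orbital coefficient. It also thought that the new carbon-carbon bond should be the stronger of the two. From this it guessed a shorter distance at the carbon end and a longer one at the nitrogen end. The forecaster reasoned that a reactive partner and a strongly energy-releasing ring closure should place the saddle point early, with both new bonds still long.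

Now to the optimised saddle point, where the reacting atoms form a ring of five atoms, with the amide carbonyl s-cis to the C8-N2 double bond. At the carbon end the structure has C8-C3 measuring 2.27 Å at the transition state. On that distance, the forecast of 2.25 Å for C8-C3 came out 0.02 Å too short, which counts as a hit. The nitrogen end comes next, with N5-C7 measuring 2.33 Å. The forecast of 2.45 Å for N5-C7 came out 0.12 Å too long, which counts as a hit.

For the height of the climb a convention is needed: what follows is electronic energy at ωB97M-V/def2-TZVP on geometries from B3LYP-D3(BJ)/def2-SVP in the gas phase wherever nothing else is named, with each barrier counted from the separated molecules. The distorted partners can be looked at separately, and the 15.3 kcal/mol of electronic energy to distort partner A, the 6.4 kcal/mol of electronic energy to distort partner B and the electronic interaction energy of -13.6 kcal/mol between them add up to the barrier of 8.1 kcal/mol in electronic energy above the separated molecules at B3LYP-D3(BJ)/def2-SVP in the gas phase. The better energy on the same geometry is a barrier of 11.9 kcal/mol in electronic energy above the separated molecules at ωB97M-V/def2-TZVP//B3LYP-D3(BJ)/def2-SVP in the gas phase. As for the height, the blind forecast of 10.0 kcal/mol for the barrier in electronic energy above the separated molecules at ωB97M-V/def2-TZVP//B3LYP-D3(BJ)/def2-SVP in the gas phase came out 1.9 kcal/mol too low, which counts as a hit.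

What remains is where along the path the saddle point lies. A word on terms: by bond order is meant the Wiberg bond order in the IAO basis, by charge the IAO charge, at B3LYP-D3(BJ)/def2-SVP. In the calculation C8-C3 stands at 30% of its change in bond order at the transition state, and N5-C7 stands at 25% of its change in bond order. Regarding the position of the saddle point: the blind forecast that the transition state would be early holds: the saddle point is early.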